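The question is which bonds change in the step `C[C:8](C)(C)[CH:6](ON)[OH:7]>>C[CH:8](C)C.NO[CH:6]=[O:7]` and where its barrier stands in its class. As drawn, C6 in `C[C:8](C)(C)[CH:6]([OH:7])ON` carries four groups: a tert-butyl group through C8, a hydroxyl group through O7, an aminooxy group through its own oxygen, and one hydrogen. C8 is the quaternary carbon of the tert-butyl group and bears three methyl groups beside its bond to C6. H7 is the hydroxyl hydrogen on O7. The aminooxy group ends in an amino nitrogen with two hydrogens. By its class are meant the steps of two public data sets, computed anew, that share its pattern of bonds formed, broken and changed in order between the same elements.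

This step starts from one molecule and ends in two. The H7-O7 bond breaks. The C8-C6 bond breaks as well, and this cuts the tert-butyl group away from C6. The C8-H7 bond forms, so the hydroxyl hydrogen ends up on the tert-butyl carbon. The C6-O7 bond rises to a double bond. At the saddle point the reacting atoms C8, C6, O7 and H7 form a ring of four atoms. The three methyl groups on C8 keep their bonds as drawn, and so do the hydrogen on C6 and the aminooxy group. All species are drawn neutral. The new bond in `C[CH:8](C)C` is C8-H7, and C8 there bears three methyl groups and the former H7. The new feature of `NO[CH:6]=[O:7]` is the carbonyl group, with C6 doubly bonded to O7 and also bearing the aminooxy group and its hydrogen.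

Geometries from B3LYP-D3(BJ)/def2-SVP; on them electronic energies in the gas phase, barriers from the minimum at the reactant end of the path. The barrier of this step: 81.0 kcal/mol at M06-2X/def2-TZVP; 81.0 kcal/mol at ωB97M-V/def2-TZVP; the move, 0.0 kcal/mol. The class's own record, 194 steps computed alike: a median move of -0.3 kcal/mol, eight of ten from -1.2 kcal/mol to 0.0 kcal/mol: this step lies at the upper edge of that span. Between M06-2X/def2-TZVP and ωB97M-V/def2-TZVP the class's median move is small, -0.3 kcal/mol: on a next step of this class computed alike it is the allowance that counts: 0.9 kcal/mol around the barrier at M06-2X/def2-TZVP with the median added, as in eight of ten or more of these steps. On this step itself 81.0 kcal/mol with the median added gives 80.7 kcal/mol, 0.3 kcal/mol from the 81.0 kcal/mol at ωB97M-V/def2-TZVP: within that allowance; with nothing added the two barriers lie 0.0 kcal/mol apart; this step is itself among the 194 steps counted.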